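Groups next to the reacting atoms, read off `CN(C)[C@@H]1[C@@H](C=O)[C@H:4]2[CH:3]=[CH:8][C@@H:5]1[N:9]=[N:6]2>>CN(C)[C@@H]1[C@@H](C=O)[CH:4]=[CH:3][CH:8]=[CH:5]1.[N:9]#[N:6]`: the ring carbon beside C4 carries the aldehyde group, and the ring carbon beside C5 carries the dimethylamino group. C4 and C5 themselves carry one hydrogen each and no substituent. The step drawn here, read from left to right, is a retro-Diels-Alder loss of dinitrogen from the bridged adduct of an azine and an alkene or allene. The reactant side is one molecule, `CN(C)[C@@H]1[C@@H](C=O)[C@H:4]2[CH:3]=[CH:8][C@@H:5]1[N:9]=[N:6]2`, a bicycle with C4 and C5 as its bridgeheads, joined by three two-atom bridges: N6 and N9, C3 and C8, and the two substituted ring carbons. The product side has two molecules. One is `CN(C)[C@H]1[CH:5]=[CH:8][CH:3]=[CH:4][C@@H]1C=O`, a cyclohexadiene with the aldehyde and dimethylamino groups on adjacent ring carbons. The other is `[N:9]#[N:6]`, dinitrogen, made of N9 and N6. Neither side has a formal charge anywhere. Two bonds break: C5-N9 and N6-C4. Cutting out the nitrogen bridge leaves a six-membered carbon ring. No bond appears between atoms that were unconnected in the reactant; what is new on the product side is a change of bond multiplicity along the remaining connections. C5-C8 rises to a double bond, and C4-C3 rises to a double bond. C3-C8 drops to a single bond. N9 and N6 are bonded to each other on both sides, and N9-N6 rises to a triple bond. A reaction energy here is the product side's energy less the reactant side's, taken between the separate, relaxed molecules of the two sides; the geometries, the harmonic frequencies and the energies all come from one level, B3LYP-D3(BJ)/def2-SVP in the gas phase; throughout this class one molecule becomes two; each species counts as an ideal gas at 1 atm, 298.15 K. This step has an electronic reaction energy of -35.1 kcal/mol; in free energy it stands at -50.5 kcal/mol: a correction of -15.4 kcal/mol. -13.1 kcal/mol is the entropy term by itself: splitting one molecule into two trades vibration for translation and rotation; beside the entropy term stands -2.3 kcal/mol of zero-point energy and thermal enthalpy. Taking every class together, over 8,144 computed steps in which one molecule becomes two, none larger than 24 non-hydrogen atoms, the corrections have their median at -15.1 kcal/mol; -17.1 kcal/mol to -13.3 kcal/mol holds four in five; for a similar step of a class not counted here: take 15.1 kcal/mol off its electronic reaction energy; margin 2.0 kcal/mol. The margin is too narrow for some kinds of splitting, though, which take off about 18 kcal/mol. -15.3 kcal/mol is the median correction of 538 counted steps of this one class; four in five of them lie from -15.8 kcal/mol to -14.9 kcal/mol; this step lies inside that range. For a further step of the class: take 15.3 kcal/mol off its electronic reaction energy to obtain the one in free energy; margin 0.5 kcal/mol, that range's farthest reach from its median; a margin here is on the correction alone, not on the reaction energy's own accuracy. For this step the coarser estimate is -50.2 kcal/mol, the computed value -50.5 kcal/mol: 0.3 kcal/mol away, inside the coarser rule's margin of 2.0 kcal/mol. With the class known, -35.1 kcal/mol less 15.3 kcal/mol comes to -50.4 kcal/mol, which leaves 0.1 kcal/mol to the computed -50.5 kcal/mol, inside the class's margin of 0.5 kcal/mol; the nearer estimate is the class's.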